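Read the drawing first. In the diene `COC(=O)[C:8]1=[CH:5][CH:6]=[CH:3]C1`, C8 bears the ester group and C3 is the far end of the chain C8, C5, C6, C3, with an unlabelled methylene closing the five-membered ring between C3 and C8. In `c1coc([CH:2]=[O:9])n1`, C2 is the aldehyde carbon, double-bonded to O9 and attached directly to the oxazole ring.

The whole step: `COC(=O)[C:8]1=[CH:5][CH:6]=[CH:3]C1.c1coc([CH:2]=[O:9])n1>>COC(=O)[C@@:8]12C[C@@H:3]([CH:6]=[CH:5]1)[C@@H:2](c1ncco1)[O:9]2`.

The step drawn here, read from left to right, is a hetero-Diels-Alder reaction of a diene with a heterodienophile.

C3-C2 forms, and so does C8-O9. C2-O9 drops to a single bond. C5-C8 and C3-C6 each drop to a single bond, and C6-C5 rises to a double bond. The transition state is endo, with the ester carbonyl group s-trans to the C5-C8 double bond and the reacting atoms in a ring of six.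

The forecaster thought that the oxazole ring makes C2 electrophilic enough for the aldehyde to be a reasonably good partner for this diene. It reasoned that the carbon-oxygen pi bond should cost extra because that bond is strong and poorly matched in energy to the diene. It expected the ester on C8 to lower the nucleophilicity of the diene somewhat. It also expected C8 to add to the cost as it becomes quaternary next to the ester and the new ether oxygen. For the overall balance, one would expect the trade of a carbon-oxygen pi bond and a carbon-carbon pi bond for two sigma bonds to release energy. The forecaster reasoned that the release should be smaller than in the all-carbon case because the carbonyl pi bond is strong. It expected the lost conjugation between ester and diene to cost a little too.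

Now the barrier. Unless something else is named, an energy here is an electronic energy at ωB97M-V/def2-TZVP on geometries from B3LYP-D3(BJ)/def2-SVP in the gas phase and a barrier is counted from the separated molecules. The saddle point sits at a 19.4 kcal/mol barrier at ωB97M-V/def2-TZVP//B3LYP-D3(BJ)/def2-SVP in the gas phase, in electronic energy, above the separated molecules. The blind forecast of 23.0 kcal/mol for the barrier in electronic energy above the separated molecules at ωB97M-V/def2-TZVP//B3LYP-D3(BJ)/def2-SVP in the gas phase turned out 3.6 kcal/mol too high.

Now the other kinds of energy for the same saddle point. Zero-point energy brings a 21.1 kcal/mol barrier at ωB97M-V/def2-TZVP//B3LYP-D3(BJ)/def2-SVP in the gas phase, in electronic energy with zero-point energy, above the separated molecules. Enthalpy gives a 20.4 kcal/mol barrier at ωB97M-V/def2-TZVP//B3LYP-D3(BJ)/def2-SVP in the gas phase, in enthalpy, above the separated molecules. Moving to free energy, the calculation has a 34.3 kcal/mol barrier at ωB97M-V/def2-TZVP//B3LYP-D3(BJ)/def2-SVP in the gas phase, in free energy (harmonic, 1 atm), above the separated molecules. The low-mode treatment yields a 35.4 kcal/mol barrier at ωB97M-V/def2-TZVP//B3LYP-D3(BJ)/def2-SVP in the gas phase, in free energy (low modes after Grimme, 1 atm), above the separated molecules.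

A standard state says at which pressure or concentration each species is counted: a gas at a fixed pressure, or a dissolved species at a fixed concentration. Changing it, the harmonic treatment yields a 32.4 kcal/mol barrier at ωB97M-V/def2-TZVP//B3LYP-D3(BJ)/def2-SVP in the gas phase, in free energy (harmonic, 1 M), above the separated molecules. The low-mode treatment then stands at a 33.5 kcal/mol barrier at ωB97M-V/def2-TZVP//B3LYP-D3(BJ)/def2-SVP in the gas phase, in free energy (low modes after Grimme, 1 M), above the separated molecules.

Where does the step lead? The path ends with a reaction energy of 8.6 kcal/mol at B3LYP-D3(BJ)/def2-SVP in the gas phase, in electronic energy, between the minima at the two ends of the path. The same path also carries a reaction energy of 0.0 kcal/mol at ωB97M-V/def2-TZVP//B3LYP-D3(BJ)/def2-SVP in the gas phase, in electronic energy, between the minima at the two ends of the path. The separated species give a reaction energy of -7.6 kcal/mol at ωB97M-V/def2-TZVP//B3LYP-D3(BJ)/def2-SVP in the gas phase, in electronic energy, between the separate, relaxed molecules of the two sides. The blind forecast of -14.0 kcal/mol for the reaction energy in electronic energy between the separate, relaxed molecules of the two sides at ωB97M-V/def2-TZVP//B3LYP-D3(BJ)/def2-SVP in the gas phase turned out 6.4 kcal/mol too low.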